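`Clc1ccccc1[C:8](=[O:4])/[CH:6]=[CH:5]\[O:3][SiH3:9]`

Start with the substrate as drawn. C8 is a ketone carbon with its oxygen O4, and it carries a benzene ring with a chlorine on the ring position next to the point of attachment. C8 is also joined to C6, C6 is double-bonded to C5, and C5 bears O3, which holds the silyl group on Si9. The reaction as drawn is `Clc1ccccc1[C:8](=[O:4])/[CH:6]=[CH:5]\[O:3][SiH3:9]>>Clc1ccccc1/[C:8]([O:4][SiH3:9])=[CH:6]/[CH:5]=[O:3]`. The step drawn here, read from left to right, is a 1,5-shift of a silyl group between the two oxygens of a silyl enol ether of a 1,3-dicarbonyl compound.

O4-Si9 forms and O3-Si9 breaks. C8-C6 and C5-O3 each rise to a double bond, while O4-C8 and C6-C5 each drop to a single bond.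

From these structures the forecaster pictured silicon bound to both oxygens at once in the transition state. It reasoned that silicon would tolerate that arrangement well. The unsubstituted silyl group was thought to help. The forecaster reasoned that charge building on O4 would spread along the conjugated chain.

For the two ends of the step, the forecaster argued that the aryl ketone of the reactant would be more stable than the aldehyde freed in the product. It expected the chlorine to twist the ring out of the alkene plane and weaken the conjugation gained. The forecaster reasoned that the more substituted alkene of the product would repay part of that cost. It concluded that the product would lie above the reactant.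

Now for the height of the climb. What follows is electronic energy at ωB97M-V/def2-TZVP on geometries from B3LYP-D3(BJ)/def2-SVP in the gas phase wherever nothing else is named, with each barrier counted from the reactant at its lowest located minimum. The calculation gives a 6.2 kcal/mol barrier in electronic energy above the reactant at its lowest located minimum at ωB97M-V/def2-TZVP//B3LYP-D3(BJ)/def2-SVP in the gas phase. On that climb, the blind forecast of 19.0 kcal/mol for the barrier in electronic energy above the reactant at its lowest located minimum at ωB97M-V/def2-TZVP//B3LYP-D3(BJ)/def2-SVP in the gas phase came out 12.8 kcal/mol too high.

Vibrations come in next, with a 6.0 kcal/mol barrier in electronic energy with zero-point energy above the reactant at its lowest located minimum at ωB97M-V/def2-TZVP//B3LYP-D3(BJ)/def2-SVP in the gas phase. The thermal terms bring a 5.5 kcal/mol barrier in enthalpy above the reactant at its lowest located minimum at ωB97M-V/def2-TZVP//B3LYP-D3(BJ)/def2-SVP in the gas phase. For the number a bench chemist tends to ask about, I read a 7.0 kcal/mol barrier in free energy (harmonic, 1 atm) above the reactant at its lowest located minimum at ωB97M-V/def2-TZVP//B3LYP-D3(BJ)/def2-SVP in the gas phase. Going from electronic energy to free energy (harmonic, 1 atm) at B3LYP-D3(BJ)/def2-SVP in the gas phase moves the barrier, counted from the reactant at its lowest located minimum, by 0.8 kcal/mol, which counts as about the same. The treatment of the low modes brings a 6.7 kcal/mol barrier in free energy (low modes after Grimme, 1 atm) above the reactant at its lowest located minimum at ωB97M-V/def2-TZVP//B3LYP-D3(BJ)/def2-SVP in the gas phase.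

The standard state of a free energy for a dissolved species is the reference concentration at which that species is taken to stand. On that footing the harmonic treatment gives a 7.0 kcal/mol barrier in free energy (harmonic, 1 M) above the reactant at its lowest located minimum at ωB97M-V/def2-TZVP//B3LYP-D3(BJ)/def2-SVP in the gas phase, and the low-mode treatment gives a 6.7 kcal/mol barrier in free energy (low modes after Grimme, 1 M) above the reactant at its lowest located minimum at ωB97M-V/def2-TZVP//B3LYP-D3(BJ)/def2-SVP in the gas phase.

The step ends at a reaction energy of 1.6 kcal/mol in electronic energy between the minima at the two ends of the path at ωB97M-V/def2-TZVP//B3LYP-D3(BJ)/def2-SVP in the gas phase. The separated species show a reaction energy of 1.6 kcal/mol in electronic energy between the separate, relaxed molecules of the two sides at ωB97M-V/def2-TZVP//B3LYP-D3(BJ)/def2-SVP in the gas phase. The geometry method gives a reaction energy of 1.1 kcal/mol in electronic energy between the minima at the two ends of the path at B3LYP-D3(BJ)/def2-SVP in the gas phase. The blind forecast of 3.0 kcal/mol for the reaction energy in electronic energy between the separate, relaxed molecules of the two sides at ωB97M-V/def2-TZVP//B3LYP-D3(BJ)/def2-SVP in the gas phase came out 1.4 kcal/mol too high, which counts as a hit.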